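How high is the barrier to turning this molecule about its ring-to-ring bond? Look at the drawing first: `[CH2:1](OCOC)[c:8]1cc(c[cH:2][c:3]1-[c:10]1[cH:7]c2c(cccc2)c([n:4]1[CH2:6]C=C)=O)OC`. The bond C10-C3 links the isoquinolone ring to the benzene ring, and that bond is the moving part. What happens here is the passage of two joined aromatic rings through one plane. An allyl chain hangs on N4 beside the ring carbonyl, and a methoxymethyl ether chain hangs on C8. The energies and coordinates stem from OrbMol v2 (a neural network potential). Of the four atoms beside the axis, C8 bears a methylene carbon, C2 bears a hydrogen, N4 bears a methylene carbon and C7 bears a hydrogen. At the saddle point N4 faces C2 and C7 faces C8.

The forecaster read each side of the bond as having a real ortho group: the allyl on N4, held in place by the neighbouring carbonyl, and the ether chain on C8. It expected the rings to sit near perpendicular at the start, as both groups pushed against the opposite ring and conjugation across the bond was weak, with attractive contact involving the chains pulling the angle a little short of square. It saw the flat passage as the anti arrangement, with the allyl methylene meeting H2 and the ether methylene meeting H7, which the fused ring beside it buttressed. It reasoned that the central bond would stretch, C10 and C3 would splay their outer angles, both rings would bend into shallow boats, and the chains would swing out of plane to straddle the opposing hydrogens. That flexibility, it judged, limited the cost, the lost contacts of the twisted minimum added a little, and regained conjugation gave only a small offset. It settled on a substantial barrier, well short of a stable atropisomer.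

Energies are gas-phase electronic energy, counted from the first minimum. The calculation yields a climb of 22.5 kcal/mol to the saddle point. The path was followed from one starting conformer. The second minimum sits 1.1 kcal/mol above the first. The same profile holds a barrier of 21.4 kcal/mol for the way back. Next comes the geometry: at the start the angle between the two ring planes is about 85°, at the saddle point 15°, at the end about 75°. At the saddle point the torsion N4-C10-C3-C8 comes to 159°. Where N4 passes C2, H6···H2 closes to 1.91 Å at the saddle point. On the edge where C7 faces C8, the closest contact at the saddle point is H7···H1 at 1.80 Å. C10-C3 is 1.49 Å at the start, 1.50 Å at the saddle point and 1.49 Å at the end. The angle C7-C10-C3 keeps the value 121° from start to end. The potential mimics ωB97M-V with def2-TZVPD. Now turn to the forecast: on the barrier the forecaster said 15.0 kcal/mol, which is 7.5 kcal/mol too low. Only this passage was computed, not the one that brings N4 past C8. On the twist at the start the forecaster gave 78°, which is about 7° too narrow.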